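`N#C[C:2]#[N+:9][O-:3].COC(=O)[C:6](NC(C)=O)=[CH2:8]`

A cyano group sits on C2, and a methyl ester group and an acetamido group share C6, in the reaction as drawn: `N#C[C:2]#[N+:9][O-:3].COC(=O)[C:6](NC(C)=O)=[CH2:8]>>COC(=O)[C@@:6]1(NC(C)=O)[O:3][N:9]=[C:2](C#N)[CH2:8]1`.

The step drawn here, read from left to right, is a 1,3-dipolar cycloaddition of a nitrile oxide to an alkene.

What are the two molecules on the left? The first is the nitrile oxide. C2 carries its cyano group and a triple bond to N9. N9 bears a formal positive charge and is joined to O3, which bears a formal negative charge. The second molecule is an acrylate ester. C6 is joined by a double bond to C8, a methylene end with two hydrogens and no other group, and the acetamido group is attached to C6 through its nitrogen.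

What stands on the right? There is one molecule, an isoxazoline with no formal charges. Its five-membered ring runs from O3 to N9, on to C2, C8 and C6, and closes back on O3.

Which bonds are new? Two bonds form. C2-C8 joins the carbon of the nitrile oxide to the methylene end of the ester, and O3-C6 joins the oxygen of the nitrile oxide to the substituted alkene carbon.

What is gone from the left side? No bond breaks. C2-N9 drops to a double bond, and C8-C6 drops to a single bond.

What surrounds C6 on the product side? It holds O3, C8, the ester carbon and the amide nitrogen, four different neighbours, and it is drawn as a stereocentre of one configuration.

By reaction energy is meant the difference between the separate, relaxed molecules of the two sides; only the level of the energy changes: the geometries are those of B3LYP-D3(BJ)/def2-SVP; electronic energies in the gas phase are used throughout. From B3LYP-D3(BJ)/def2-SVP to ωB97M-V/def2-TZVP this step's reaction energy goes from -38.4 kcal/mol to -50.3 kcal/mol; the shift is -11.9 kcal/mol. For this class (1,539 counted steps), shifts run from -9.6 kcal/mol to -5.8 kcal/mol in eight cases of ten, with a median of -7.2 kcal/mol; among those counted, this step lies under that span. As to a further step of the class, take 7.2 kcal/mol off its reaction energy at B3LYP-D3(BJ)/def2-SVP to estimate the one at ωB97M-V/def2-TZVP, with a margin of 2.4 kcal/mol, as far as that span reaches from the median; the margin is on the shift between the two levels alone, not on how accurate either level is. On this step: -38.4 kcal/mol less 7.2 kcal/mol gives -45.6 kcal/mol; the value computed at ωB97M-V/def2-TZVP is -50.3 kcal/mol, a gap of 4.7 kcal/mol, outside the margin.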